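Problem: for the step `C=C(O)[C:8](N)([O:3]C)[NH:5][CH3:4]>>[H]/[N:5]=[C:8](\N)C(=C)O.C[O:3][CH3:4]`, how high is the barrier above the reactant, and where between reactant and products does the transition state stand? Give the answer in the following convention. The energies are electronic energies at B3LYP-D3/TZVP in the gas phase, each side as the set optimised it, each molecule on its own: the energies and the saddle point come from the RGD1 data set, which assigned the saddle point to this reaction with a trained classifier and reports no path followed from it at a DFT level. Ours are the bond orders (Wiberg, IAO basis) and the IAO charges, at B3LYP-D3(BJ)/def2-SVP on the set's geometries.

Solution. Read the structures. In the reactant, C8 carries an amino group, a methoxy group through O3, a methylamino group through N5, and the hydroxyvinyl group. The methyl carbon C4 sits on N5. In the products C4 is bonded to O3, giving dimethyl ether `C[O:3][CH3:4]`, and what remains is `[H]/[N:5]=[C:8](\N)C(=C)O`. So C4-O3 forms, C4-N5 breaks, O3-C8 breaks, and C8-N5 rises to a double bond. The reacting atoms C4, N5, C8 and O3 make a ring of four atoms at the transition state.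

What would one expect from this? The forecaster reasoned that so small a ring should force a poor angle on the methyl transfer, and that such a transfer between neutral centres should be very costly. It reasoned that donation from the two nitrogen atoms into C8 could ease the loss of O3, but that the resulting separation of charge should be costly too. The forecaster thought that the products should lie near the reactant in energy. It therefore expected both partial bonds to C4 to be stretched beyond ordinary single bonds, with the new one to oxygen of like length or slightly longer.

Now the height of the climb. The calculation gives a 78.4 kcal/mol barrier above the reactant. On this energy: the blind forecast of 78.0 kcal/mol for the barrier was 0.4 kcal/mol too low, which counts as a hit. For the balance of the two sides the computed result is a reaction energy that comes to 4.7 kcal/mol. The way back has a 73.7 kcal/mol reverse barrier above the separate products.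

Next the geometry around the ring. The optimised saddle point has C4-O3 at 2.12 Å and C4-N5 at 2.08 Å and O3-C8 at 2.27 Å at the transition state. The forecast of 2.00 Å for C4-O3 was 0.12 Å too short, which counts as a hit. As to the bond from the methyl carbon to nitrogen, the forecast of 1.95 Å for C4-N5 was 0.13 Å too short, which counts as a hit.

How far has each bond changed? In shares of bond order, O3-C8 has made 85% of its change in bond order, C4-N5 has made 57% of its change in bond order, and C4-O3 has made 45% of its change in bond order. On average the three forming and breaking bonds stand at 62% of their change in bond order. As for position, this is a late transition state.

In short: a barrier of 78.4 kcal/mol above the reactant at B3LYP-D3/TZVP; a late transition state.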